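Bonds to make and break here, by atom label, off the drawing: `[CH3:3][OH:6].Fc1ccc([C:7](C2CC2)=[O:9])cc1>>[CH2:3]=[O:6].Fc1ccc([C@H:7](C2CC2)[OH:9])cc1`. The step drawn here, read from left to right, is an uncatalysed transfer of two hydrogens from an alcohol to a carbonyl group. H3-C7 and H6-O9 are the two new bonds; H3-C3 and O6-H6 are the two that break. H3 passes from carbon to carbon, and H6 passes from oxygen to oxygen. The alcohol is methanol, `CO`: C3 carries O6, H3 and two further hydrogens with no labels, and O6 carries H6. H3, C3, O6 and H6 make up one chain of atoms. The partner is the ketone `[O:9]=[C:7](c1ccc(F)cc1)C1CC1`. Its carbonyl carbon C7 is double-bonded to O9 and carries no hydrogen. C7 also bears two rings: a six-membered benzene ring with a fluorine para to C7, and a three-membered cyclopropyl ring. Neither ring has a bond among those that change, and the fluorine stays where it is. All four species are neutral, with no formal charge anywhere, and the drawing holds nothing beyond two molecules on each side. Out of methanol comes formaldehyde, `[CH2:3]=[O:6]`: C3-O6 rises to a double bond, and C3 keeps its two unnamed hydrogens. Out of the ketone comes the secondary alcohol `[OH:9][C@H:7](c1ccc(F)cc1)C1CC1`: C7-O9 drops to a single bond, C7 now bears the former H3, and O9 now bears the former H6 as a hydroxyl group. With H3, the hydroxyl oxygen, the aryl ring and the cyclopropyl ring, C7 has four different substituents, and the drawing gives it one configuration. Geometries from B3LYP-D3(BJ)/def2-SVP; on them electronic energies in the gas phase, barriers from the separated molecules. The barrier of this step: 33.3 kcal/mol at M06-2X/def2-TZVP; 34.5 kcal/mol at ωB97M-V/def2-TZVP; the move, +1.2 kcal/mol. In its class, 92 steps computed alike, the same change comes to +1.3 kcal/mol in the median and to between +0.9 kcal/mol and +1.6 kcal/mol in eight of ten: this step lies inside that span. What to allow for on a next step of this class computed alike: 0.4 kcal/mol around the barrier at M06-2X/def2-TZVP with the class's median added, as in eight of ten or more of these steps. For this step the sum is 34.6 kcal/mol and the barrier at ωB97M-V/def2-TZVP 34.5 kcal/mol: 0.1 kcal/mol apart, within the allowance; with nothing added the two barriers lie 1.2 kcal/mol apart; this step is itself among the 92 steps counted.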